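`O=C[C:5]([CH:3]=[CH2:6])=[CH2:4].C1CC1[CH:8]=[O:1]>>O=C[C:5]1=[CH:3][CH2:6][O:1][C@H:8](C2CC2)[CH2:4]1`

`C[C:5]([CH:3]=[CH2:6])=[CH2:4].C1CC1[CH:8]=[O:1]>>C[C:5]1=[CH:3][CH2:6][O:1][C@H:8](C2CC2)[CH2:4]1`

One class holds both reactions shown: taken from left to right as drawn, either one is a hetero-Diels-Alder reaction of a diene with a heterodienophile.

Both the formyl member and the methyl member have the same aldehyde on the left-hand side, in which C8 carries a cyclopropyl ring and a double bond to O1. Its partner on that side, in each member, is a diene in which C4 is double-bonded to C5, C3 is double-bonded to C6, and C5 and C3 are joined by a single bond. The right-hand side of each member is one molecule with a six-membered ring, whose atoms run C5, C3, C6, O1, C8, C4. Two bonds form, C4-C8 and C6-O1, and these close the ring. Three double bonds of the left-hand side are gone: C4-C5, C3-C6 and C8-O1 each drop to a single bond, and C5-C3 rises to a double bond. One group is changed from one member to the other: a formyl group in the formyl member, a methyl group in the methyl member. On the left-hand side this group stands on C5, the inner diene carbon between C4 and C3, an atom whose bonds change. On the right-hand side it stands on the ring atom C5, directly next to C4, one end of the new C4-C8 bond.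

A reaction energy is, for both members, the difference between the separate, relaxed molecules of the two sides, left-hand side subtracted from right-hand side; lower means further towards the negative; at 1.0 kcal/mol or less apart, two reaction energies are too close to call; the four reaction energies are electronic energies, computed at B3LYP-D3(BJ)/def2-SVP; in the solvent model no structure is relaxed again: reactants and products stand as optimised in the gas phase.

The formyl member has a reaction energy of -27.2 kcal/mol in the gas phase, the methyl member one of -24.7 kcal/mol; the two differ by 2.5 kcal/mol, with the formyl member the lower.

The formyl member's reaction energy in a conductor-like polarizable continuum model of acetonitrile amounts to -25.9 kcal/mol, the methyl member's to -21.7 kcal/mol: the formyl member is lower in reaction energy by 4.2 kcal/mol.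

On paper, the methyl member's reaction forwards and the formyl member's backwards add up to an exchange, whose energy is the methyl member's reaction energy less the formyl member's.

The shifts from the gas phase to the conductor-like model of acetonitrile are +1.3 kcal/mol (the formyl member) and +3.0 kcal/mol (the methyl member); the difference was +2.5 kcal/mol and becomes +4.2 kcal/mol: a change of 1.7 kcal/mol.

The count for this class covers 479 pairs built from 470 reactions: the median sizes are 2.1 kcal/mol for the shift of a reaction energy and 0.6 kcal/mol for the change of a difference; in eight pairs out of ten the change stays at 1.3 kcal/mol or less; a lower member can be named in the gas phase in 337 pairs: in the conductor-like model of acetonitrile the same member is lower in 318, the other in 1, and the call is too close in 18; that count includes this pair.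

For one more pair from the class, take the difference in the conductor-like model of acetonitrile to be its value in the gas phase: within 1.3 kcal/mol of that value eight times out of ten; the ranking is kept in 318 of 337 ranked pairs; one reaction energy alone shifts by 2.1 kcal/mol in the median, at least double the 0.6 kcal/mol of a difference; agreement between the two settings is counted; the accuracy of the continuum model is a separate matter.

For this pair the rule is off by 1.7 kcal/mol, a miss outside the 1.3 kcal/mol that covers eight pairs in ten; the formyl member stays the lower member, in the gas phase and in the conductor-like model of acetonitrile.

How often such an estimate holds was counted on some computed cases of the class; for further cases it may hold less often.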